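Student: These two molecules can close one five-membered ring in two orientations, so which orientation has which barrier?

Tutor: Let us begin with what both orientations share. The starting structures are the same, `C[N-:2][N+:6]#[C:7]C(F)(F)F` and `c1coc(C[C:1]#[CH:8])n1`. Look at the one with the trifluoromethyl group: N2 carries a methyl group and a formal negative charge, and it is bonded to N6, which carries a formal positive charge. N6 is triply bonded to C7, and C7 carries the trifluoromethyl group. In the other molecule, C1 and C8 are joined by a triple bond. C8 carries a hydrogen, and C1 carries a methylene group that leads to a five-membered ring with one oxygen and one nitrogen in it. N2 and C7 are the two ends of their molecule, and each of them bonds to one carbon of the triple bond. On both paths two new bonds form, and the reacting atoms form a ring of five atoms at the transition state. Count them: N2, N6, C7, C1 and C8. N6 makes no new bond on either path, and it stands between N2 and C7 in the ring.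

The fork lies in which carbon goes where. Keep the labels in mind: C1 is the carbon with the methylene group and C8 is the carbon with the hydrogen, whichever path you read. On the substituted carbon at nitrogen path, `C[N-:2][N+:6]#[C:7]C(F)(F)F.c1coc(C[C:1]#[CH:8])n1>>C[n:2]1[n:6][c:7](C(F)(F)F)[cH:8][c:1]1Cc1ncco1`, C7-C8 and N2-C1 form. In its product, `Cn1nc(C(F)(F)F)cc1Cc1ncco1`, the methylene group stands on the ring carbon next to the nitrogen with the methyl group. On the substituted carbon at carbon path, `C[N-:2][N+:6]#[C:7]C(F)(F)F.c1coc(C[C:1]#[CH:8])n1>>C[n:2]1[n:6][c:7](C(F)(F)F)[c:1](Cc2ncco2)[cH:8]1`, C7-C1 and N2-C8 form. In its product, `Cn1cc(Cc2ncco2)c(C(F)(F)F)n1`, the methylene group stands on the ring carbon next to the one with the trifluoromethyl group. The methyl group and the trifluoromethyl group keep their atoms on both sides of the fork.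

Some of what I tell you next comes as bond orders and charges, and the charges are IAO charges and the bond orders are of Wiberg's kind, in the IAO basis, at B3LYP-D3(BJ)/def2-SVP. Three questions are open. How far has each new bond come at each transition state? How high is each barrier? And what differs between the two transition states?

Take the substituted carbon at nitrogen path. There, C7-C8 stands at 18% of its change in bond order at the transition state of the substituted carbon at nitrogen path, and N2-C1 stands at 12% of its change in bond order. Now turn to the substituted carbon at carbon path. Here, C7-C1 stands at 16% of its change in bond order at the transition state of the substituted carbon at carbon path, and N2-C8 stands at 14% of its change in bond order.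

We come to energies now, and unless the sentence names something else, read every energy as electronic energy at ωB97M-V/def2-TZVP on geometries from B3LYP-D3(BJ)/def2-SVP in the gas phase and every barrier as measured from the separated molecules. Side by side, going from the substituted carbon at carbon path to the substituted carbon at nitrogen path lowers the barrier in electronic energy above the separated molecules at ωB97M-V/def2-TZVP//B3LYP-D3(BJ)/def2-SVP in the gas phase by 2.6 kcal/mol, from 8.4 kcal/mol to 5.8 kcal/mol. For the two rivals, then, the substituted carbon at nitrogen path is favoured over the substituted carbon at carbon path, of the paths computed.

What differs between the two transition states? Start with where they stand on their paths: the transition state is early in both paths. And how do the two new bonds of the substituted carbon at carbon path stand against each other? C7-C1 and N2-C8 are about equally far along at the transition state of the substituted carbon at carbon path.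

Now the charges on the reacting atoms. Start at C7, the carbon with the trifluoromethyl group: the charge on C7 at the transition state of the substituted carbon at carbon path, -0.08 e, and that at the transition state of the substituted carbon at nitrogen path, -0.08 e, are about the same. Among the other atoms, the substituted carbon at nitrogen path has a charge of -0.18 e on N2 at the transition state of the substituted carbon at nitrogen path, a charge of -0.23 e on C8 and a charge of -0.01 e on C1. Lay that beside the same three atoms on the substituted carbon at carbon path, which has a charge of -0.16 e on N2 at the transition state of the substituted carbon at carbon path, a charge of -0.21 e on C8 and a charge of -0.04 e on C1.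

And the two products? The reaction energy in electronic energy between the separate, relaxed molecules of the two sides at ωB97M-V/def2-TZVP//B3LYP-D3(BJ)/def2-SVP in the gas phase on the substituted carbon at carbon path, -118.4 kcal/mol, is higher than that on the substituted carbon at nitrogen path, -120.8 kcal/mol.

Last comes one more pair of barriers, for you to hold against the gap you have seen: the barrier in electronic energy above the separated molecules at B3LYP-D3(BJ)/def2-SVP in the gas phase on the substituted carbon at nitrogen path, 0.3 kcal/mol, is lower than that on the substituted carbon at carbon path, 3.5 kcal/mol.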